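Which bonds have to be made and which broken in `C[C-:9]([CH:8]=[CH2:7])[N+:2]#[C:3]C>>C[C:9]1=[CH:8][CH2:7][C:3](C)=[N:2]1`? The step drawn here, read from left to right, is a 1,5-electrocyclisation of a C-vinyl nitrile ylide.

One new bond has to be made, C3-C7, and no bond has to be cut outright; everything else is a change of bond order. The reactant, `C[C-:9]([CH:8]=[CH2:7])[N+:2]#[C:3]C`, is an open chain, and the atoms that take part run C7, C8, C9, N2, C3 along it. C7 is a methylene end, doubly bonded to C8. C8 carries one hydrogen and is singly bonded to C9. C9 carries the formal negative charge and a methyl group, and it is bonded to N2. N2 carries the formal positive charge and is triply bonded to C3, and C3 carries the second methyl group. Nothing but hydrogen is attached at C7 and C8, and no ring is present yet. The two ends of the chain, C3 and C7, are the atoms that meet. C3-C7 forms, C8-C7 drops to a single bond, and C9-C8 rises to a double bond in the same step. The triple bond between N2 and C3 stands as a double bond on the right-hand side. No hydrogen changes its atom, and each methyl group stays on its carbon. What is new in `C[C:9]1=[CH:8][CH2:7][C:3](C)=[N:2]1` is a neutral five-membered ring containing N2, with a carbon-nitrogen double bond at C3, a carbon-carbon double bond at C9, and the methylene C7 now linking C3 and C8.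

Counted from the reactant at its lowest located minimum: electronic energies, gas phase, geometries from B3LYP-D3(BJ)/def2-SVP throughout. At B3LYP-D3(BJ)/def2-SVP this step's barrier is 13.3 kcal/mol, at ωB97M-V/def2-TZVP 10.2 kcal/mol: a move by -3.1 kcal/mol. Among the 66 steps of its class computed alike the median move is -2.7 kcal/mol; between -3.4 kcal/mol and -2.2 kcal/mol lie eight of ten: this step lies inside that span. For a next step of this class computed alike: add the class's median to the barrier at B3LYP-D3(BJ)/def2-SVP and allow for 0.7 kcal/mol: in eight of ten or more of these steps the sum lay that near the barrier at ωB97M-V/def2-TZVP. This step's own sum, 10.6 kcal/mol, misses its barrier at ωB97M-V/def2-TZVP by 0.4 kcal/mol: within the allowance; with nothing added the two barriers lie 3.1 kcal/mol apart; this step is itself among the 66 steps counted.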